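The forecaster's first thought came on seeing this step: `c1cc(ccc1)CNc1c([c:2]([Cl:3])nc(n1)N1CCN(C)CC1)SC.c1(F)cc[c:4](cc1)[O-:1]>>C1N(CCN(c2nc(NCc3ccccc3)c(SC)[c:2](n2)[O:1][c:4]2ccc(cc2)F)C1)C.[Cl-:3]`. The step is an attack by an anion at a halogen-bearing aromatic carbon. The substrate carries Cl3 on C2, a ring carbon bonded to a ring nitrogen, and the next ring carbon bears a methylthio group. In the 4-fluorophenoxide, O1 sits on C4, and the fluorine stands on the same ring. C2-O1 forms and C2-Cl3 breaks.

The forecaster thought that this pyrimidine ring was unusually electron-rich. It granted that the ring nitrogens should give C2 some activation. It reasoned that the benzylamino and piperazinyl groups would push lone-pair density into the ring. It assumed that the methylthio group would offer little help, and it judged that no strong acceptor was on hand to hold the negative charge.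

The forecaster judged the 4-fluorophenoxide to be only moderately reactive, with its charge spread out and pulled on by the fluorine. It assumed that the two partners would sit together in the gas phase through a weak contact between the phenoxide oxygen and the benzylamino hydrogen. That contact would have to be partly given up as the oxygen moved to C2, and that should raise the barrier. Against that, it reasoned that the bare anion in the gas phase should push charge effectively into the ring and toward the chlorine. The forecaster weighed these points and concluded on one figure for the barrier.

The forecaster reasoned that a ring so poor at taking up charge would bring the oxygen in close before the chloride had moved far off. It expected C2-O1 in the transition structure to be shorter than a contact between non-bonded atoms and longer than in the product, and it expected C2-Cl3 to be clearly stretched from its length in the reactant.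

The source of both energies and geometries is OrbMol v2 (a neural network potential). Barriers start from the complex of the two partners, as gas-phase electronic energy.

Now for the height of the step. The computation returns an 18.0 kcal/mol barrier. The blind forecast of 21.0 kcal/mol for the barrier lay 3.0 kcal/mol too high. The step as a whole comes with a -20.9 kcal/mol reaction energy between the minima at either end, where the products remain together as one complex. The barrier starts from a single conformer and arrangement of the partners, and a lower one may exist.

Next come the bonds themselves. On the oxygen side, the optimised structures have a C2-O1 length of 1.36 Å at the product end, and the saddle point has C2-O1 of length 1.82 Å at the saddle point. The guess of 1.87 Å for C2-O1 proved 0.05 Å too long.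

GFN2-xTB provided charges and Wiberg bond orders. In those terms the saddle point has C2-O1 with a bond order of 0.45 at the saddle point, beside C4-O1 with a bond order of 1.23. Next to these stands C2-Cl3 with a bond order of 0.89.

On the chlorine side, the lengths are C2-Cl3 at 1.75 Å at the reactant end and C2-Cl3 at 1.79 Å at the saddle point. The guess of 2.13 Å for C2-Cl3 was 0.34 Å too long. The potential was built to copy ωB97M-V in def2-TZVPD. To match DFT on similar steps, the energy of the saddle point was lowered by three tenths of a kcal/mol.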